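Study notes, drawing first. The reacting carbons of `C[c:5]1nc[cH:4][n:8][n:1]1` are C5, which bears a methyl group, and C4, which bears a hydrogen; in `COB(OC)[C:9]#[CH:2]` the alkyne carbon C9 bears a boron with two methoxy groups, and the alkyne carbon C2 bears a hydrogen. The whole step as drawn: `C[c:5]1nc[cH:4][n:8][n:1]1.COB(OC)[C:9]#[CH:2]>>COB(OC)[c:9]1[cH:4]cn[c:5](C)[cH:2]1.[N:8]#[N:1]`. As drawn, from left to right, this step is a Diels-Alder reaction of a triazine or pyridazine with an alkyne in which dinitrogen leaves in the same kinetic step. From the saddle point the path followed at this level leads down to the aromatic ring and dinitrogen and passes the bicyclic adduct's geometry without stopping at a minimum.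

On the left stand the methyl triazine, a six-membered ring with three nitrogen atoms, and the open-chain terminal alkyne with boron at one end. On the right stand a pyridine, a six-membered ring with one nitrogen atom, and dinitrogen. Two bonds form, C5-C2 and C4-C9, each joining a triazine carbon to an alkyne carbon. Two bonds break, C5-N1 and N8-C4, and these are the bonds that tie N1 and N8 to the ring carbons. N1 and N8 leave as the dinitrogen molecule, bonded to each other on both sides of the arrow, by an aromatic ring bond on the left and a triple bond on the right. C2-C9, the triple bond of the alkyne, stands as a ring bond in the pyridine. The new connections put C2, with its hydrogen, between C5 with its methyl group and C9 with its boron.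

A reaction energy here is the product side's energy less the reactant side's, taken between the separate, relaxed molecules of the two sides; energies, geometries and harmonic frequencies alike come from B3LYP-D3(BJ)/def2-SVP, gas phase; in this class two molecules become two others; free energies are for ideal gases at 298.15 K, each species at 1 atm. The electronic reaction energy of this step, -90.5 kcal/mol, becomes -86.1 kcal/mol in free energy: the correction amounts to +4.4 kcal/mol. The correction splits into +1.3 kcal/mol from zero-point energy and thermal enthalpy and +3.1 kcal/mol from the entropy term. Over all 2,071 computed steps in which two molecules become two others, whatever their class, none larger than 23 non-hydrogen atoms, the corrections have their median at +1.9 kcal/mol; +0.1 kcal/mol to +3.7 kcal/mol holds four in five; so a step of no known class is estimated by its electronic reaction energy plus 1.9 kcal/mol, with 1.8 kcal/mol as the margin. A step run backwards has the opposite correction, though, so that estimate holds only for steps like those counted. Among 156 counted steps of this class the median correction is +3.9 kcal/mol; +2.1 kcal/mol to +4.9 kcal/mol holds four in five; the step told here stands inside that range. To estimate the reaction energy in free energy of a further step of this class, add 3.9 kcal/mol to its electronic reaction energy and allow 1.8 kcal/mol, that range's farthest reach from its median; the two margins come from how far the corrections scatter; the error of the level itself is in neither. On this step, by the count of molecules alone, -90.5 kcal/mol plus 1.9 kcal/mol gives -88.6 kcal/mol, 2.5 kcal/mol from the computed -86.1 kcal/mol: outside the count's margin of 1.8 kcal/mol. By the class's median, -90.5 kcal/mol plus 3.9 kcal/mol, the estimate for this step is -86.6 kcal/mol: a gap of 0.5 kcal/mol to the computed -86.1 kcal/mol, inside the class's margin of 1.8 kcal/mol; here the class's rule comes nearer.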